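`N#CC[N:9]=[N+:3]=[N-:8].COB(OC)[C:5]#[CH:1]`

Look at the reacting ends, class, and start with what sits on them. The azide carries a cyanomethyl group on N9: a methylene carbon is joined to N9, and a cyano group is joined to that carbon. N3, the central nitrogen of the chain, bears the formal plus charge. N8, the outer nitrogen, bears the formal minus charge and carries no group at all. In the alkyne, C5 holds a dimethoxyboryl group, a boron atom with two methoxy groups on it, and C1 is the terminal carbon, with one hydrogen. Here is the reaction as drawn, with those labels on it: `N#CC[N:9]=[N+:3]=[N-:8].COB(OC)[C:5]#[CH:1]>>COB(OC)[c:5]1[n:8][n:3][n:9](CC#N)[cH:1]1`.

As drawn, from left to right, this step is a 1,3-dipolar cycloaddition of an azide to an alkyne.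

What can you read off when you lay the two sides next to each other? Two bonds form, N9-C1 and N8-C5. Each new bond joins a nitrogen to a carbon, and each runs between an end of the three-nitrogen chain and an end of the alkyne. Which end goes to which carbon? N9, with its cyanomethyl group, bonds to C1, the carbon with the hydrogen. N8, the bare nitrogen, bonds to C5, the carbon with the boron. No bond breaks as drawn. The azide draws N9-N3 and N3-N8 as double bonds, the alkyne draws C1-C5 as a triple bond, and in the product all three are bonds of the ring. That ring has five members; go around it and you meet C5, N8, N3, N9 and C1. Now look at the groups in the product. The dimethoxyboryl group stays on C5, the hydrogen stays on C1, and the cyanomethyl group stays on N9, so C1 stands in the ring between the two carbon and nitrogen atoms that bear those groups. The cyano group and the methoxy groups are drawn the same on both sides. How far have N9-C1 and N8-C5 come when the path crosses its saddle point?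

Energies are electronic, at B3LYP-D3(BJ)/def2-SVP in the gas phase, counted from the complex of the two partners; how far a bond has come means the share made of its change in Wiberg bond order between the path's two ends. The step has a barrier of 16.7 kcal/mol and a reaction energy of -61.4 kcal/mol. At the saddle point N9-C1 measures 2.08 Å (bond order 0.33) and N8-C5 measures 2.30 Å (bond order 0.27). On the mean the two forming bonds have come 23% of their way at the saddle point; the 145 steps of its class computed alike show a median of 22%, eight of ten between 21% and 24%: this step lies at the upper edge of that span, within a point of its end. Halved at the median of their reaction energies, -66.6 kcal/mol, these steps show a median of 21% at the saddle points of the more downhill half and of 22% in the other half: within a point of each other: in this class the two halves do not part; this step is of the less downhill half. Three classes, computed alike and ordered by their median reaction energies, each with that median and, behind it, the median of how far the bonds have come at its saddle points: this step's class, 145 steps: -66.6 kcal/mol, 22%; a 1,3-dipolar cycloaddition of a nitrone to an alkene, 415 steps: -20.9 kcal/mol, 39%; a [2+2] cycloreversion of a beta-lactam to an alkene and an isocyanate, 34 steps: +13.8 kcal/mol, 66%. Within 2 points of the median of this step's class: there lie eight of ten or more of its steps, and so much a next step of the class has to allow for.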